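The drawing comes before any number: `CC(=O)[C@@]1(C)C[C@H:3]2[N:1]=[N:6][C@@H:8]1[CH:2]=[N:7]2>>CC(=O)[C@@]1(C)C[CH:3]=[N:7][CH:2]=[CH:8]1.[N:6]#[N:1]`. What sits on the reacting atoms? C3 and C8 are the two bridgeheads of the reactant, each carrying one hydrogen. Three bridges of two atoms each join them: N1 and N6 with their double bond, C2 and N7 with theirs, and a third bridge made of a methylene group and a quaternary carbon. That quaternary carbon bears a methyl group and an acetyl group and is bonded directly to C8, while the methylene group is bonded to C3. So the two bridgeheads differ in their neighbours, and the acetyl group stands next to C8 alone.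

Which bonds have to change? C8-N6 breaks and N1-C3 breaks. N6-N1 rises to a triple bond, C8-C2 rises to a double bond, C3-N7 rises to a double bond, and N7-C2 drops to a single bond. What remains is a six-membered ring that keeps the acetyl and methyl groups on its quaternary carbon.

As drawn, from left to right, this step is a retro-Diels-Alder loss of dinitrogen from the bicyclic adduct of an azine and an alkene.

The drawing cannot tell the height of the barrier. And how much of any such height belongs to the level chosen? The saddle point and the minima on both sides were optimised at B3LYP-D3(BJ)/def2-SVP, and each other level named here is a single point on those structures. What follows is electronic energy at B3LYP-D3(BJ)/def2-SVP in the gas phase wherever nothing else is named, with each barrier counted from the reactant at its lowest located minimum.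

What does a change of level do to the barrier? Going from B3LYP-D3(BJ)/def2-SVP to B3LYP/6-31G(d)//B3LYP-D3(BJ)/def2-SVP, in electronic energy in the gas phase, moves the barrier, counted from the reactant at its lowest located minimum, by 0.5 kcal/mol, which counts as about the same. The same question goes to the next single point. Going from B3LYP-D3(BJ)/def2-SVP to PBE0-D3(BJ)/def2-TZVP//B3LYP-D3(BJ)/def2-SVP, in electronic energy in the gas phase, raises the barrier, counted from the reactant at its lowest located minimum, by 2.6 kcal/mol. Two single points remain, put to the same test. Going from B3LYP-D3(BJ)/def2-SVP to ωB97X-D/6-311+G(d,p)//B3LYP-D3(BJ)/def2-SVP, in electronic energy in the gas phase, raises the barrier, counted from the reactant at its lowest located minimum, by 3.7 kcal/mol. Going from B3LYP-D3(BJ)/def2-SVP to ωB97X-D/def2-TZVP//B3LYP-D3(BJ)/def2-SVP, in electronic energy in the gas phase, raises the barrier, counted from the reactant at its lowest located minimum, by 3.5 kcal/mol.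

Those are differences, and a sceptic asks for the values behind them. What are the barriers themselves? Keeping the structures of the saddle point and of the minima on both sides as B3LYP-D3(BJ)/def2-SVP gave them, the barrier in electronic energy above the reactant at its lowest located minimum in the gas phase is 7.7 kcal/mol at B3LYP-D3(BJ)/def2-SVP, 7.2 kcal/mol at B3LYP/6-31G(d), 10.3 kcal/mol at PBE0-D3(BJ)/def2-TZVP, 11.4 kcal/mol at ωB97X-D/6-311+G(d,p) and 11.3 kcal/mol at ωB97X-D/def2-TZVP.

One question is left: how do the two sides of the drawing stand to each other? The calculation gives a -31.1 kcal/mol reaction energy in electronic energy between the separate, relaxed molecules of the two sides at B3LYP-D3(BJ)/def2-SVP in the gas phase. The first single point brings a -34.8 kcal/mol reaction energy in electronic energy between the separate, relaxed molecules of the two sides at B3LYP/6-31G(d)//B3LYP-D3(BJ)/def2-SVP in the gas phase. Next comes a -27.2 kcal/mol reaction energy in electronic energy between the separate, relaxed molecules of the two sides at PBE0-D3(BJ)/def2-TZVP//B3LYP-D3(BJ)/def2-SVP in the gas phase. The remaining two single points bring a -33.5 kcal/mol reaction energy in electronic energy between the separate, relaxed molecules of the two sides at ωB97X-D/6-311+G(d,p)//B3LYP-D3(BJ)/def2-SVP in the gas phase and a -35.1 kcal/mol reaction energy in electronic energy between the separate, relaxed molecules of the two sides at ωB97X-D/def2-TZVP//B3LYP-D3(BJ)/def2-SVP in the gas phase.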